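Bonds to track in `N#CC[C@H:9]1[CH2:5][O:6][C:7]1=O>>N#CC[CH:9]=[CH2:5].O=[C:7]=[O:6]`: C9-C7 and C5-O6 are the ones that break. The step drawn here, read from left to right, is a loss of carbon dioxide from a beta-lactone ([2+2] cycloreversion to an alkene). The reactant is a four-membered ring of C9, C5, O6 and C7. C7 is the carbonyl carbon, bonded to O6 and to an exocyclic oxygen. C9 is a stereocentre, holding one hydrogen and a cyanomethyl chain, a methylene that ends in the cyano group. C5 is a ring methylene bonded to O6. On the carbon dioxide side, O6-C7 rises to a double bond, with C7 at the centre of that molecule. On the other side, C9-C5 rises to a double bond. That product is allyl cyanide, with C5 as the methylene end of its alkene. C9 there holds one hydrogen and the cyanomethyl chain and is no stereocentre. A solvent model enters by single points alone, on the geometries optimised in the gas phase; each barrier stands above the reactant at its lowest located minimum; the level is B3LYP-D3(BJ)/def2-SVP throughout, and the kind of energy is electronic. This step's barrier is 40.3 kcal/mol in the gas phase and 39.1 kcal/mol in a conductor-like polarizable continuum model of acetonitrile, a shift of -1.2 kcal/mol with the change of medium. Across the 172 steps counted in this class, the median of the shifts is -4.1 kcal/mol, and -6.8 kcal/mol to -0.6 kcal/mol is the span of eight in ten; this step is one of the counted; it lies within that span. As for a further step of this class, its barrier in the gas phase less 4.1 kcal/mol stands for the one in the conductor-like model of acetonitrile, in most cases within 3.5 kcal/mol (so far does the span reach from its median); the margin is on the shift alone, not on how true the continuum model is; at 3.5 kcal/mol the margin is over half of the median's 4.1 kcal/mol: the rule says which way the barrier shifts rather than how far. For the step at hand, 40.3 kcal/mol less 4.1 kcal/mol gives 36.2 kcal/mol, and the calculation in the conductor-like model of acetonitrile has 39.1 kcal/mol, so that 2.9 kcal/mol lies between the two, inside the margin; without the 4.1 kcal/mol of the rule the gap is 1.2 kcal/mol, the smaller of the two: here the 4.1 kcal/mol takes the estimate further off.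

How often such an estimate holds was counted on some computed cases of the class; for further cases it may hold less often.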